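`CO/[CH:8]=[CH:2]\[CH:6]=[CH2:1].C/[CH:4]=[CH:7]/C#N`

The methoxy group sits on C8, at one end of the diene, and the other end, C1, is a methylene carbon. In the second partner, the methyl group sits on C4 and the cyano group sits on C7. The drawn change is `CO/[CH:8]=[CH:2]\[CH:6]=[CH2:1].C/[CH:4]=[CH:7]/C#N>>CO[C@@H:8]1[CH:2]=[CH:6][CH2:1][C@H:7](C#N)[C@H:4]1C`.

Which bonds must change? C1-C7 and C8-C4 are the new bonds, so a ring of six carbons closes in the product. C6-C2 rises to a double bond, while C1-C6, C2-C8 and C7-C4 each drop to a single bond. The saddle point of this step is exo, with a ring of six reacting atoms.

How high is that saddle point, what happens to its height as the kind of energy changes, and from which starting point is it counted? Unless something else is named, an energy here is an electronic energy at ωB97M-V/def2-TZVP on geometries from B3LYP-D3(BJ)/def2-SVP in the gas phase, and a barrier is counted from the separated molecules. On that footing the step has a barrier of 22.9 kcal/mol in electronic energy above the separated molecules at ωB97M-V/def2-TZVP//B3LYP-D3(BJ)/def2-SVP in the gas phase.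

What does the zero-point term do to this figure? The step then carries a barrier of 25.0 kcal/mol in electronic energy with zero-point energy above the separated molecules at ωB97M-V/def2-TZVP//B3LYP-D3(BJ)/def2-SVP in the gas phase.

And the enthalpy? Next comes a barrier of 23.8 kcal/mol in enthalpy above the separated molecules at ωB97M-V/def2-TZVP//B3LYP-D3(BJ)/def2-SVP in the gas phase.

What does the free energy give? The step stands at a barrier of 39.5 kcal/mol in free energy (harmonic, 1 atm) above the separated molecules at ωB97M-V/def2-TZVP//B3LYP-D3(BJ)/def2-SVP in the gas phase. A different treatment of the low modes gives a barrier of 39.3 kcal/mol in free energy (low modes after Grimme, 1 atm) above the separated molecules at ωB97M-V/def2-TZVP//B3LYP-D3(BJ)/def2-SVP in the gas phase.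

Which reference state do these free energies use? A standard state fixes the conditions at which each species is counted: for dissolved molecules it is a set concentration, whereas for a gas it is a set pressure. On the concentration scale the step has a barrier of 37.6 kcal/mol in free energy (harmonic, 1 M) above the separated molecules at ωB97M-V/def2-TZVP//B3LYP-D3(BJ)/def2-SVP in the gas phase, and the other treatment of the low modes gives a barrier of 37.5 kcal/mol in free energy (low modes after Grimme, 1 M) above the separated molecules at ωB97M-V/def2-TZVP//B3LYP-D3(BJ)/def2-SVP in the gas phase.

Is the separated pair the only place to start the count? The two partners form a complex at the reactant end of the path, and from this zero the step has a barrier of 27.7 kcal/mol in electronic energy above the complex of the two partners at ωB97M-V/def2-TZVP//B3LYP-D3(BJ)/def2-SVP in the gas phase. The same zero gives a barrier of 33.3 kcal/mol in free energy (harmonic, 1 atm) above the complex of the two partners at ωB97M-V/def2-TZVP//B3LYP-D3(BJ)/def2-SVP in the gas phase.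

How far apart do the two zeros lie? Counted from the complex of the two partners the barrier in electronic energy at B3LYP-D3(BJ)/def2-SVP in the gas phase is 6.5 kcal/mol higher than counted from the separated molecules. One caution: in a basis of this size each partner borrows the other's basis functions once the two are close, which lowers the complex and the transition state by a few kcal/mol against the separated molecules (basis-set superposition).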